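Bonds to make between the dipole `C/[CH:4]=[N+:5](/C)[O-:7]` and the imine `C/[N:6]=[CH:3]/CC(F)(F)F`: C4-N6 with O7-C3 on one way round, C4-C3 with O7-N6 on the other. No bond breaks as drawn; on either way round C4-N5 drops to a single bond and N6-C3 drops to a single bond. Reading the structures: the dipole has a methyl group on C4 and another on N5, a formal plus on N5 and a formal minus on O7, with N5 as the middle atom. The imine has a methyl group on N6, and C3 bears a methylene that leads to a trifluoromethyl group. Keep the labels straight: on the C4-N6 way round the imine carbon ends up on O7, and on the C4-C3 way round the imine nitrogen ends up on O7. Either way the drawn product has a ring of five atoms, running C4, N5, O7, C3, N6 in one case and C4, N5, O7, N6, C3 in the other.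

Each way round comes under two names. For C4-N6 and O7-C3 these are path 2, exo, `C/[CH:4]=[N+:5](/C)[O-:7].C/[N:6]=[CH:3]/CC(F)(F)F>>C[C@H:4]1[N:5](C)[O:7][C@H:3](CC(F)(F)F)[N:6]1C`, and path 1, endo, `C/[CH:4]=[N+:5](/C)[O-:7].C/[N:6]=[CH:3]/CC(F)(F)F>>C[C@H:4]1[N:5](C)[O:7][C@@H:3](CC(F)(F)F)[N:6]1C`. For C4-C3 and O7-N6 they are path 4, exo, `C/[CH:4]=[N+:5](/C)[O-:7].C/[N:6]=[CH:3]/CC(F)(F)F>>C[C@@H:4]1[N:5](C)[O:7][N:6](C)[C@H:3]1CC(F)(F)F`, and path 3, endo, `C/[CH:4]=[N+:5](/C)[O-:7].C/[N:6]=[CH:3]/CC(F)(F)F>>C[C@@H:4]1[N:5](C)[O:7][N:6](C)[C@@H:3]1CC(F)(F)F`. For path 3 and for path 4 alike: this way round is one of two ways in which these two partners could add; calculation alone does not settle which way such partners take in an experiment. Exo means that the methyl group on N6 points away from N5, the dipole's middle atom; endo means that it points to the side of N5. The two products of a way round share their connectivity and differ in the relative configuration at C4 and C3.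

Convention for later: bond orders are Wiberg bond orders in the IAO basis and charges are IAO charges, at B3LYP-D3(BJ)/def2-SVP. Open questions. Which pair of new bonds goes with the lower barriers? Within a pair, how far apart do exo and endo lie? How far along is each new bond at the saddle point? What goes with the barrier across all four?

The exo saddle point of the C4-N6 pair has C4-N6 at 2.13 Å and O7-C3 at 1.93 Å at the transition state of path 2. Its endo counterpart has C4-N6 at 1.98 Å and O7-C3 at 2.06 Å at the transition state of path 1. Over to the other pair of bonds. Its exo saddle point has C4-C3 at 1.92 Å and O7-N6 at 2.14 Å at the transition state of path 4, and C4-C3 is further along than O7-N6 at the transition state of path 4. Its endo saddle point has C4-C3 at 1.91 Å and O7-N6 at 2.21 Å at the transition state of path 3, and C4-C3 is further along than O7-N6 at the transition state of path 3. The transition state is central in all four paths.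

On to the heights: energies are given in electronic energy at ωB97M-V/def2-TZVP//B3LYP-D3(BJ)/def2-SVP in the gas phase, unless something else is named, and a barrier is counted from the separated molecules. Across the four, in rising order of the barrier in electronic energy above the separated molecules at ωB97M-V/def2-TZVP//B3LYP-D3(BJ)/def2-SVP in the gas phase: path 1, 11.9 kcal/mol; path 2, 19.0 kcal/mol; path 4, 26.1 kcal/mol; path 3, 29.9 kcal/mol. Within the C4-N6 pair, path 1 is favoured over path 2, of the paths computed. The gap inside that pair: the barrier in electronic energy above the separated molecules at ωB97M-V/def2-TZVP//B3LYP-D3(BJ)/def2-SVP in the gas phase of path 1 lies 7.1 kcal/mol below that of path 2. Set path 1 beside the other pair of bonds: the barrier in electronic energy above the separated molecules at ωB97M-V/def2-TZVP//B3LYP-D3(BJ)/def2-SVP in the gas phase of path 4 lies 14.2 kcal/mol above that of path 1. Beside its endo path, the barrier in electronic energy above the separated molecules at ωB97M-V/def2-TZVP//B3LYP-D3(BJ)/def2-SVP in the gas phase of path 1 lies 18.0 kcal/mol below that of path 3.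

Now the transition states atom by atom. C4 is the dipole carbon that gets a new bond on all four paths. In rising order of the charge on C4 at the transition state: path 4, -0.03 e, and path 3, -0.02 e, about the same; path 2, 0.04 e, and path 1, 0.05 e, about the same. Does the charge on C4 at the transition state go along with the barrier? Among the four paths, in every pair that differs in both, the lower barrier in electronic energy above the separated molecules at ωB97M-V/def2-TZVP//B3LYP-D3(BJ)/def2-SVP in the gas phase goes with the more positive charge on C4 at the transition state; in two further pairs the barrier differs though that charge does not. On to O7, the dipole atom that gets the other new bond on all four paths. In rising order of the charge on O7 at the transition state: path 1, -0.47 e; path 2, -0.42 e; path 3, -0.38 e, and path 4, -0.37 e, about the same. Does the charge on O7 at the transition state go along with the barrier? Among the four paths, in every pair that differs in both, the lower barrier in electronic energy above the separated molecules at ωB97M-V/def2-TZVP//B3LYP-D3(BJ)/def2-SVP in the gas phase goes with the more negative charge on O7 at the transition state; in one further pair the barrier differs though that charge does not.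

The imine atoms come next, C3 and N6. At the exo saddle point of the C4-N6 pair they have -0.36 e on N6 at the transition state of path 2 and 0.08 e on C3. The endo saddle point of that pair has -0.29 e on N6 at the transition state of path 1 and 0.05 e on C3. In the other pair, the exo saddle point has -0.03 e on C3 at the transition state of path 4 and -0.27 e on N6. Its endo saddle point has -0.02 e on C3 at the transition state of path 3 and -0.27 e on N6.

The four products are `C[C@H]1N(C)O[C@H](CC(F)(F)F)N1C` on path 2, `C[C@H]1N(C)O[C@@H](CC(F)(F)F)N1C` on path 1, `C[C@H]1[C@H](CC(F)(F)F)N(C)ON1C` on path 4 and `C[C@H]1[C@@H](CC(F)(F)F)N(C)ON1C` on path 3. Across these, in rising order of the reaction energy in electronic energy between the separate, relaxed molecules of the two sides at ωB97M-V/def2-TZVP//B3LYP-D3(BJ)/def2-SVP in the gas phase: path 1, -25.7 kcal/mol; path 2, -24.6 kcal/mol; path 4, 0.0 kcal/mol; path 3, 3.8 kcal/mol. Does the reaction energy go along with the barrier here? Among the four paths, the reaction energy between the separate, relaxed molecules of the two sides rises with the barrier in electronic energy above the separated molecules at ωB97M-V/def2-TZVP//B3LYP-D3(BJ)/def2-SVP in the gas phase.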